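I start with what is drawn. `C=CC[N+:6](=[CH2:4])[O-:8]` is a nitrone. Its carbon C4 carries only hydrogens. Its nitrogen N6 carries the allyl group, and its oxygen O8 sits next to N6 with the formal negative charge. `C[C:5]#[C:1]Br` is an alkyne. C1 carries the bromine. C5 carries the methyl group. That is the whole cast.

Now the fork. C4 and O8 are the two ends that must bond, and the alkyne offers two carbons. So two pairings exist, and I write both down. One is the bromo-bearing carbon at carbon path: `C=CC[N+:6](=[CH2:4])[O-:8].C[C:5]#[C:1]Br>>C=CC[N:6]1[CH2:4][C:1](Br)=[C:5](C)[O:8]1`. There C4-C1 and O8-C5 form. The other is the bromo-bearing carbon at oxygen path: `C=CC[N+:6](=[CH2:4])[O-:8].C[C:5]#[C:1]Br>>C=CC[N:6]1[CH2:4][C:5](C)=[C:1](Br)[O:8]1`. There C4-C5 and O8-C1 form. Both close a ring of five atoms: N6, C4, the two alkyne carbons and O8. In both, C4-N6 drops to a single bond and C1-C5 drops from a triple to a double bond.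

What would one expect from the structures alone? The forecaster mistook C4 for the nucleophilic end, which in a nitrone is the oxygen. It reasoned that bromine would set the polarisation of the alkyne and that C1 would be the carbon short of electrons, which is probably mistaken, as C1 is likely the more electron-rich alkyne carbon. The forecaster thought that C5 would be the enriched carbon, with a little further push from the methyl group; that too is probably mistaken, as the methyl group tends to enrich the far carbon, C1. On the forecaster's premises, the natural match would be C4 with C1 and O8 with C5. The forecaster argued that the other path would put oxygen and bromine on one carbon, and that this arrangement would already be felt at the transition state. The forecaster judged that the two groups on the alkyne would differ only moderately. The forecaster expected that the bromo-bearing carbon at carbon path would have the lower barrier, and it guessed how wide the gap would be.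

Now the energies. Barriers are counted from the separated molecules; unless something else is named they are given in electronic energy, in the gas phase, at ωB97M-V/def2-TZVP//B3LYP-D3(BJ)/def2-SVP. The blind forecast that the bromo-bearing carbon at carbon path would have the lower barrier holds: the barrier in electronic energy above the separated molecules at ωB97M-V/def2-TZVP//B3LYP-D3(BJ)/def2-SVP in the gas phase on the bromo-bearing carbon at carbon path, 11.9 kcal/mol, is lower than that on the bromo-bearing carbon at oxygen path, 14.2 kcal/mol. The gap comes next. The barrier in electronic energy above the separated molecules at ωB97M-V/def2-TZVP//B3LYP-D3(BJ)/def2-SVP in the gas phase of the bromo-bearing carbon at carbon path lies 2.3 kcal/mol below that of the bromo-bearing carbon at oxygen path. The bromo-bearing carbon at carbon path is favoured over the bromo-bearing carbon at oxygen path, of the paths computed. On its size, the blind forecast of 2.5 kcal/mol for the gap by which the bromo-bearing carbon at carbon path would lie below the other, both barriers taken in electronic energy above the separated molecules at ωB97M-V/def2-TZVP//B3LYP-D3(BJ)/def2-SVP in the gas phase, came out 0.2 kcal/mol too large, which counts as a hit.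

I note a second pair of barriers. The barrier in electronic energy above the separated molecules at B3LYP-D3(BJ)/def2-SVP in the gas phase on the bromo-bearing carbon at carbon path, 7.0 kcal/mol, is lower than that on the bromo-bearing carbon at oxygen path, 9.5 kcal/mol. Then the product side. The reaction energy in electronic energy between the separate, relaxed molecules of the two sides at ωB97M-V/def2-TZVP//B3LYP-D3(BJ)/def2-SVP in the gas phase on the bromo-bearing carbon at oxygen path, -54.3 kcal/mol, is higher than that on the bromo-bearing carbon at carbon path, -57.2 kcal/mol.

Now I go back to the saddle points and ask what they look like. At the transition state the reacting atoms form a ring of five atoms on both paths. By bond order is meant the Wiberg bond order in the IAO basis, at B3LYP-D3(BJ)/def2-SVP. I take C4-C1 and O8-C5 now. The optimised structure has C4-C1 at 2.19 Å and O8-C5 at 2.23 Å at the transition state of the bromo-bearing carbon at carbon path. Then the other pairing, C4-C5 and O8-C1. Here the calculation finds C4-C5 at 2.24 Å and O8-C1 at 2.15 Å at the transition state of the bromo-bearing carbon at oxygen path. How far have the forming bonds come? The mean share of their change in bond order that the two forming bonds have made at the transition state of the bromo-bearing carbon at oxygen path, 29%, and that at the transition state of the bromo-bearing carbon at carbon path, 28%, are about the same. Do the two bonds keep pace? The synchronicity at the transition state of the bromo-bearing carbon at oxygen path, 0.93, is larger than that at the transition state of the bromo-bearing carbon at carbon path, 0.85. C4-C5 and O8-C1 are about equally far along at the transition state of the bromo-bearing carbon at oxygen path. And the position along the path? The transition state is early in both paths.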